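`C[C:9]#[N+:2][CH2-:8].CCN(C)[C:6]#[N:7]>>CCN(C)[C:6]1=[N:7][CH2:8][N:2]=[C:9]1C`

`C[C:9]#[N+:2][CH2-:8].CC(C)N(C)[C:6]#[N:7]>>CC(C)N(C)[C:6]1=[N:7][CH2:8][N:2]=[C:9]1C`

Taken from left to right as drawn, the one reaction is a 1,3-dipolar cycloaddition of a nitrile ylide to a cyano group and so is the other.

The single change between the two structures lies in one group on the nitrogen attached to the cyano group: the ethyl member carries an ethyl group there, the isopropyl member an isopropyl group. On the left-hand side of each reaction stand two molecules. One is the nitrile ylide, with its methylene end C8 bonded to N2 and a methyl group on C9; N2 carries the formal plus charge and C8 the formal minus charge. The other holds the cyano group, C6 and N7, bonded through C6 to a nitrogen that also bears a methyl group. On the right-hand side stands one neutral molecule with a five-membered ring. In both members C9-C6 forms and C8-N7 forms, and the ring runs through C6, N7, C8, N2 and C9. C6-N7, a triple bond on the left, is a double bond on the right, and the carbon-nitrogen triple bond of the ylide also appears as a double bond. No bond breaks. On both sides the changed group stands on the nitrogen bonded to C6: it is attached one atom away from C6 and is bonded to none of the atoms whose bonds change.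

The four reaction energies are electronic energies, computed for the gas phase; the structures of reactants and products were optimised once, at B3LYP-D3(BJ)/def2-SVP, and both levels use them; one definition serves both members: right-hand side less left-hand side, taken between the separate, relaxed molecules of the two sides; which member has the lower, that is the more negative, reaction energy is said only for differences above 1.0 kcal/mol.

At B3LYP/def2-SVP the ethyl member shows a reaction energy of -61.9 kcal/mol, the isopropyl member one of -60.2 kcal/mol, so that the ethyl member lies 1.7 kcal/mol lower.

At B3LYP-D3(BJ)/def2-SVP the reaction energy of the ethyl member is -69.0 kcal/mol and that of the isopropyl member -67.1 kcal/mol; the difference comes to 1.9 kcal/mol, and the lower value belongs to the ethyl member.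

Subtracting the ethyl member's reaction energy from the isopropyl member's gives the energy of a formal exchange: the isopropyl member's reaction forwards, the ethyl member's backwards.

On going from B3LYP/def2-SVP to B3LYP-D3(BJ)/def2-SVP the reaction energy of the ethyl member shifts by -7.1 kcal/mol, the one of the isopropyl member by -6.9 kcal/mol; the difference was +1.7 kcal/mol and becomes +1.9 kcal/mol: a change of 0.2 kcal/mol.

For 38 pairs from 30 reactions of the class, the median shift of a reaction energy is 6.1 kcal/mol in size, the median change of a difference 0.9 kcal/mol; eight in ten differences change by 1.8 kcal/mol or less; of 31 pairs with a lower member at B3LYP/def2-SVP, that member is still the lower at B3LYP-D3(BJ)/def2-SVP in 21, the other one in 1, and the call is too close in 9; this pair was itself counted.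

In the case of one more pair from this class, the difference at B3LYP/def2-SVP is kept as the estimate at B3LYP-D3(BJ)/def2-SVP, with 1.8 kcal/mol either way covering eight cases out of ten; in 21 of the 31 ranked pairs the lower member stays the same; the 0.9 kcal/mol of a difference compares with 6.1 kcal/mol for a reaction energy on its own: at least double; the accuracy of either level is not what these counts test.

In this pair the difference changes by 0.2 kcal/mol, within the rule's 1.8 kcal/mol; the ranking is the same both times: the ethyl member lies lower at B3LYP/def2-SVP and at B3LYP-D3(BJ)/def2-SVP.

How often such an estimate holds was counted on some computed cases of the class; for further cases it may hold less often.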